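`CC[C:3]#[N+:9][CH2-:4].C[N:7]=[CH2:2]`

Notes for later, so I can pick this step up again cold. Two bonds have to be made, C3-C2 and C4-N7, and the drawing has none that break outright; C2-N7 drops to a single bond, and C3-N9 drops from a triple to a double bond. The reaction as drawn is `CC[C:3]#[N+:9][CH2-:4].C[N:7]=[CH2:2]>>CC[C:3]1=[N:9][CH2:4][N:7](C)[CH2:2]1`.

As drawn, from left to right, this step is a 1,3-dipolar cycloaddition of a nitrile ylide to an imine.

Reading the left side: C3 carries the ethyl group, N7 carries the methyl group, and C2 and C4 are the two methylene ends. N9 has the formal positive charge and C4 the formal negative one, and the product as drawn has neither charge. The new ring has five atoms: C3, N9, C4, N7 and C2.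

The saddle point and the minima on both sides were optimised at B3LYP-D3(BJ)/def2-SVP, and every other level is a single point on those geometries. So the questions for these notes are plain. How high is this barrier at each level? What is the reaction energy at each? And how far does each single point sit from the geometry's own level?

What follows is electronic energy at B3LYP-D3(BJ)/def2-SVP in the gas phase wherever nothing else is named, with each barrier counted from the separated molecules. The starting number for this step is a 2.6 kcal/mol barrier in electronic energy above the separated molecules at B3LYP-D3(BJ)/def2-SVP in the gas phase.

Swapping the basis set alone, the saddle point carries a 1.4 kcal/mol barrier in electronic energy above the separated molecules at B3LYP-D3(BJ)/6-31G(d)//B3LYP-D3(BJ)/def2-SVP in the gas phase. Counted from the complex, it carries a 7.2 kcal/mol barrier in electronic energy above the complex of the two partners at B3LYP-D3(BJ)/6-31G(d)//B3LYP-D3(BJ)/def2-SVP in the gas phase. Keep basis-set superposition in mind: with a double-zeta basis, partners that sit close use each other's basis functions, so the complex and the saddle point both come out a few kcal/mol too low relative to the separated molecules.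

Three levels remain, one functional after another. The first of them brings a 5.4 kcal/mol barrier in electronic energy above the separated molecules at M06-2X/def2-TZVP//B3LYP-D3(BJ)/def2-SVP in the gas phase. The second has a 2.5 kcal/mol barrier in electronic energy above the separated molecules at PBE0-D3(BJ)/def2-TZVP//B3LYP-D3(BJ)/def2-SVP in the gas phase. The third has a 5.0 kcal/mol barrier in electronic energy above the separated molecules at ωB97M-V/def2-TZVP//B3LYP-D3(BJ)/def2-SVP in the gas phase.

Now the reaction energies, in the same order of levels. The starting entry is a -64.8 kcal/mol reaction energy in electronic energy between the separate, relaxed molecules of the two sides at B3LYP-D3(BJ)/def2-SVP in the gas phase. The basis set swap brings a -66.0 kcal/mol reaction energy in electronic energy between the separate, relaxed molecules of the two sides at B3LYP-D3(BJ)/6-31G(d)//B3LYP-D3(BJ)/def2-SVP in the gas phase. The remaining three entries are a -67.4 kcal/mol reaction energy in electronic energy between the separate, relaxed molecules of the two sides at M06-2X/def2-TZVP//B3LYP-D3(BJ)/def2-SVP in the gas phase, then a -71.0 kcal/mol reaction energy in electronic energy between the separate, relaxed molecules of the two sides at PBE0-D3(BJ)/def2-TZVP//B3LYP-D3(BJ)/def2-SVP in the gas phase, and then a -70.0 kcal/mol reaction energy in electronic energy between the separate, relaxed molecules of the two sides at ωB97M-V/def2-TZVP//B3LYP-D3(BJ)/def2-SVP in the gas phase.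

That leaves the last question, the shifts of the barrier, taken level by level in the same order. For the basis set swap, going from B3LYP-D3(BJ)/def2-SVP to B3LYP-D3(BJ)/6-31G(d)//B3LYP-D3(BJ)/def2-SVP, in electronic energy in the gas phase, lowers the barrier, counted from the separated molecules, by 1.2 kcal/mol. Turning to the next single point, going from B3LYP-D3(BJ)/def2-SVP to M06-2X/def2-TZVP//B3LYP-D3(BJ)/def2-SVP, in electronic energy in the gas phase, raises the barrier, counted from the separated molecules, by 2.8 kcal/mol. For the one after it, going from B3LYP-D3(BJ)/def2-SVP to PBE0-D3(BJ)/def2-TZVP//B3LYP-D3(BJ)/def2-SVP, in electronic energy in the gas phase, moves the barrier, counted from the separated molecules, by 0.1 kcal/mol, which counts as about the same. And for the third of the remaining levels, going from B3LYP-D3(BJ)/def2-SVP to ωB97M-V/def2-TZVP//B3LYP-D3(BJ)/def2-SVP, in electronic energy in the gas phase, raises the barrier, counted from the separated molecules, by 2.4 kcal/mol.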